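`C/[C:8](C1CC1)=[S+:3]\[O-:5].FC(F)(F)[C:1]#[C:2]C(F)(F)F>>C[C@@:8]1(C2CC2)[S:3][O:5][C:2](C(F)(F)F)=[C:1]1C(F)(F)F`

`C/[C:8](CC#N)=[S+:3]\[O-:5].FC(F)(F)[C:1]#[C:2]C(F)(F)F>>C[C@@:8]1(CC#N)[S:3][O:5][C:2](C(F)(F)F)=[C:1]1C(F)(F)F`

Each of the two reactions drawn here, read from left to right, is a 1,3-dipolar cycloaddition of a sulfine (a thiocarbonyl oxide) to an alkyne.

The alkyne is the same in the cyclopropyl member and the cyanomethyl member: C1 and C2 share a triple bond, and each of them carries a trifluoromethyl group. The sulfine core is shared as well. C8 is double-bonded to S3, S3 is bonded to O5, and the drawing puts a positive charge on S3 and a negative charge on O5. C8 also carries a methyl group in both members.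

The bond changes are the same in both reactions. Two bonds form: C8-C1 and O5-C2. As drawn, no bond breaks outright. C8-S3 drops to a single bond, and C1-C2, a triple bond in the alkyne, is a double bond in the product.

One group differs, and it stands on C8. In the cyclopropyl member it is a three-membered carbon ring, bonded to C8 through one of its ring carbons. In the cyanomethyl member it is a methylene carbon bearing a cyano group, with the methylene bonded to C8. In each case the changed group sits directly on a reacting atom, the one that takes on the new bond to C1.

Each product is a neutral five-membered ring running C8, S3, O5, C2, C1 and back to C8, with the trifluoromethyl groups on C2 and C1. In the ring, C8 holds four different neighbours: the methyl group, the changed group, S3 and C1.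

The geometries come from the gas phase for both media; every barrier below is an electronic energy at B3LYP-D3(BJ)/def2-SVP; at 1.0 kcal/mol or less a gap counts as too close to call; for either member a barrier is the height above the separated molecules.

In the gas phase the barrier is 3.4 kcal/mol for the cyclopropyl member and 6.8 kcal/mol for the cyanomethyl member: the cyclopropyl member has the lower barrier, by 3.4 kcal/mol.

In a conductor-like polarizable continuum model of toluene one finds a barrier of 4.1 kcal/mol for the cyclopropyl member and of 7.8 kcal/mol for the cyanomethyl member: the two lie 3.7 kcal/mol apart, and the cyclopropyl member has the lower barrier.

Set against the gas phase, the conductor-like model of toluene moves the cyclopropyl member's barrier by +0.7 kcal/mol and the cyanomethyl member's by +1.0 kcal/mol; the cyanomethyl member's barrier less the cyclopropyl member's makes a gap of +3.4 kcal/mol before the change and of +3.7 kcal/mol after, a move of 0.3 kcal/mol.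

Over 562 counted pairs, made of 457 reactions of this class, the same change of medium moves a barrier by 1.6 kcal/mol in the median and a pair's gap by 0.2 kcal/mol, sizes without sign; eight of ten gaps move by 0.5 kcal/mol or less; where the gap is called in the gas phase, in 276 pairs, the order holds in the conductor-like model of toluene in 243, turns in none and is too close to call in 33; this pair is one of those counted.

As for a further pair of this class, carry the gap over from the gas phase to the conductor-like model of toluene unchanged and allow 0.5 kcal/mol, which covers eight cases of ten; a barrier by itself moves by 1.6 kcal/mol in the median, at least twice as far as a gap (0.2 kcal/mol); these numbers are on the change of medium alone, not on how true the continuum model is.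

This pair's gap moves by 0.3 kcal/mol, within the allowance of 0.5 kcal/mol; the order of the two holds, with the cyclopropyl member the lower in the gas phase as in the conductor-like model of toluene.

How often such an estimate holds was counted on some computed cases of the class; for further cases it may hold less often.

A basis as small as def2-SVP describes oxidised sulfur poorly. Outside that comparison, on the same geometries, the more reliable ωB97M-V/def2-TZVP gives gas-phase barriers of 13.8 kcal/mol for the cyclopropyl member and 16.9 kcal/mol for the cyanomethyl member.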